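Here is the step as drawn: `CC(=O)[C:1]#[N+:7][O-:3].C[C:9]#[C:5]c1cccnc1>>CC(=O)[c:1]1[n:7][o:3][c:9](C)[c:5]1-c1cccnc1`. Look at what sits on the reacting atoms. On the left, C1 carries an acetyl group and is triply bonded to N7, which bears the formal plus charge and is bonded to O3, with the formal minus charge. In the alkyne, C9 carries a methyl group and C5 carries a pyridine ring. Two bonds must form, C1-C5 and O3-C9, and they close a ring through C1, N7, O3, C9 and C5, with the acetyl, methyl and pyridine groups still on their carbons.

As drawn, from left to right, this step is a 1,3-dipolar cycloaddition of a nitrile oxide to an alkyne.

How high is the climb to the saddle point? And when you quote that height, does it stay one number once you vary the kind of energy, the level or the medium? You need a convention now: the level is ωB97M-V/def2-TZVP//B3LYP-D3(BJ)/def2-SVP in the gas phase and the energies are given in electronic energy, unless something else is named; a barrier is counted from the separated molecules. The climb comes out as a barrier of 15.0 kcal/mol in electronic energy above the separated molecules at ωB97M-V/def2-TZVP//B3LYP-D3(BJ)/def2-SVP in the gas phase.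

Now go through the kinds of energy, one at a time. Zero-point energy is the vibrational energy that a molecule keeps even in its lowest vibrational state. With that term included, you have a barrier of 15.4 kcal/mol in electronic energy with zero-point energy above the separated molecules at ωB97M-V/def2-TZVP//B3LYP-D3(BJ)/def2-SVP in the gas phase. And enthalpy? You find a barrier of 15.0 kcal/mol in enthalpy above the separated molecules at ωB97M-V/def2-TZVP//B3LYP-D3(BJ)/def2-SVP in the gas phase. What about free energy? With the harmonic treatment you reach a barrier of 28.7 kcal/mol in free energy (harmonic, 1 atm) above the separated molecules at ωB97M-V/def2-TZVP//B3LYP-D3(BJ)/def2-SVP in the gas phase. Treat the low modes after Grimme and you have a barrier of 29.3 kcal/mol in free energy (low modes after Grimme, 1 atm) above the separated molecules at ωB97M-V/def2-TZVP//B3LYP-D3(BJ)/def2-SVP in the gas phase. Then the standard state: the harmonic treatment gives a barrier of 26.8 kcal/mol in free energy (harmonic, 1 M) above the separated molecules at ωB97M-V/def2-TZVP//B3LYP-D3(BJ)/def2-SVP in the gas phase. With the low modes after Grimme, you have a barrier of 27.4 kcal/mol in free energy (low modes after Grimme, 1 M) above the separated molecules at ωB97M-V/def2-TZVP//B3LYP-D3(BJ)/def2-SVP in the gas phase.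

Next, keep the same geometries and vary the level. On the geometries optimised at B3LYP-D3(BJ)/def2-SVP, the saddle point's and those of the minima on both sides, the barrier in electronic energy above the separated molecules in the gas phase comes to 10.9 kcal/mol at B3LYP-D3(BJ)/def2-SVP, 16.1 kcal/mol at M06-2X/6-311+G(d,p), 14.7 kcal/mol at M06-2X/6-31G(d), 15.2 kcal/mol at ωB97X-D/def2-SVP and 15.0 kcal/mol at ωB97M-V/def2-TZVP. How far is each from the geometry's own level? Going from B3LYP-D3(BJ)/def2-SVP to M06-2X/6-311+G(d,p)//B3LYP-D3(BJ)/def2-SVP, in electronic energy in the gas phase, raises the barrier, counted from the separated molecules, by 5.2 kcal/mol. Likewise, going from B3LYP-D3(BJ)/def2-SVP to M06-2X/6-31G(d)//B3LYP-D3(BJ)/def2-SVP, in electronic energy in the gas phase, raises the barrier, counted from the separated molecules, by 3.8 kcal/mol. In the same way, going from B3LYP-D3(BJ)/def2-SVP to ωB97X-D/def2-SVP//B3LYP-D3(BJ)/def2-SVP, in electronic energy in the gas phase, raises the barrier, counted from the separated molecules, by 4.3 kcal/mol.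

Now the medium: what does a continuum do to the barrier? Going from the gas phase to a conductor-like polarizable continuum model of acetonitrile at B3LYP-D3(BJ)/def2-SVP, in electronic energy, raises the barrier, counted from the separated molecules, by 1.7 kcal/mol, and going from the gas phase to the SMD (solvation model based on density) continuum model of acetonitrile at B3LYP-D3(BJ)/def2-SVP, in electronic energy, raises the barrier, counted from the separated molecules, by 2.4 kcal/mol. With the second solvent, going from the gas phase to a conductor-like polarizable continuum model of toluene at B3LYP-D3(BJ)/def2-SVP, in electronic energy, moves the barrier, counted from the separated molecules, by 0.9 kcal/mol, which counts as about the same, and going from the gas phase to the SMD (solvation model based on density) continuum model of toluene at B3LYP-D3(BJ)/def2-SVP, in electronic energy, raises the barrier, counted from the separated molecules, by 2.5 kcal/mol.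

Where does the step lead? The step ends with a reaction energy in electronic energy between the minima at the two ends of the path at ωB97M-V/def2-TZVP//B3LYP-D3(BJ)/def2-SVP in the gas phase that comes to -79.1 kcal/mol. The path also shows a reaction energy in electronic energy between the minima at the two ends of the path at B3LYP-D3(BJ)/def2-SVP in the gas phase that comes to -71.6 kcal/mol.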